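Bonds to track, read off `CCO[C:5]1=[CH:2][C@@H:9]2O[C@H:4]1[CH:6]=[CH:3]2>>CCO[C:5]#[CH:2].o1[cH:9][cH:3][cH:6][cH:4]1`: C9-C2 and C4-C5 break, no new bond between separate atoms forms, and C5-C2, C9-C3, C6-C4 and C3-C6 change order. The step drawn here, read from left to right, is a retro-Diels-Alder loss of an alkyne from a 7-oxanorbornadiene to a furan.

Skeleton of the reactant, for my own later use. C9 and C4 are the two bridgeheads, each carrying one hydrogen. Three bridges link them: the ring oxygen, the two-carbon unit C2 and C5, and the two-carbon unit C3 and C6. Each two-carbon bridge holds one double bond, C5-C2 in one and C3-C6 in the other. The six carbons C9, C2, C5, C4, C6 and C3 make a six-membered ring. The oxygen spans it, closing two five-membered rings, one through C2 and C5 and one through C3 and C6.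

Substituents: C3, C6 and C2 each carry one hydrogen. C5 has none; it carries the ethoxy group through that group's oxygen, and this is the one substituent on the skeleton. Careful with the connectivity: C5, the ethoxy-bearing carbon, is tied to C4, while C2 is tied to C9. Two different oxygens are present, and neither takes part in the changes: the ethoxy oxygen stays on C5, and the ring oxygen keeps its bonds to C9 and C4. Nothing here carries a formal charge.

The two bonds that break are the single bonds tying the C2 and C5 bridge to the bridgeheads. Cutting them gives two neutral molecules. One is a terminal alkyne: C5-C2 rises to a triple bond, with the ethoxy group on C5 and a hydrogen on C2. The other is the furan, whose five-membered ring has the oxygen flanked by C9 and C4; written with alternating bonds, C9-C3 and C6-C4 gain double-bond character and C3-C6 drops to a single bond.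

Counted from the reactant at its lowest located minimum; in this class one molecule passes through the saddle point; all at B3LYP-D3(BJ)/def2-SVP, geometries and harmonic frequencies too, as an ideal gas at 298.15 K and 1 atm. A Gibbs free energy of activation adds to the electronic barrier the changes in zero-point energy, thermal enthalpy and, times minus the temperature, entropy. A correction of -3.8 kcal/mol leads from 42.5 kcal/mol in electronic energy to 38.7 kcal/mol in free energy. By itself the entropy term is -1.5 kcal/mol: on one molecule's way to the saddle point, translation and nearly all rotation stay as they were. 196 reactions of the class are counted: their median correction is -3.8 kcal/mol, and four of five run from -4.4 kcal/mol to -3.0 kcal/mol; here it lies inside that range. A margin of 0.8 kcal/mol around the electronic barrier less 3.8 kcal/mol took in at least four in five of these reactions: keep it for a further reaction. Here: 42.5 kcal/mol less 3.8 kcal/mol leaves 38.7 kcal/mol, against 38.7 kcal/mol computed: 0.0 kcal/mol apart, inside the margin.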